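`C[C@:8]1(c2ccncc2)[CH2:5][O:7][C:4]1=O>>C[C:8](c1ccncc1)=[C:4]=O.[CH2:5]=[O:7]`

`CCC[C@:8]1(C)[CH2:5][O:7][C:4]1=O>>CCC[C:8](C)=[C:4]=O.[CH2:5]=[O:7]`

The two reactions shown share their class: either one, taken from left to right as drawn, is a [2+2] cycloreversion of a beta-lactone to a ketene and a carbonyl compound.

One group separates the two structures: the 4-pyridyl member carries a 4-pyridyl group on C8 where the propyl member carries a propyl group. The left-hand side of each reaction holds one molecule, a beta-lactone with a four-membered ring. Its ring atoms are C4, which bears the carbonyl oxygen, C8, the methylene carbon C5, and O7. The right-hand side holds two molecules: a ketene, in which C8 is joined to C4 and C4 to the carbonyl oxygen, and formaldehyde, built from C5 and O7. For both members the bond changes are the same. C8-C5 breaks and O7-C4 breaks. C8-C4 rises to a double bond, and C5-O7 rises to a double bond. The changed group stands on C8, an atom whose bonds change, on both sides of each reaction: on the left-hand side at a ring carbon, on the right-hand side at the ketene carbon that is double-bonded to C4. It is attached there through a carbon of the pyridine ring in the 4-pyridyl member and through a methylene carbon in the propyl member.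

One definition serves both members: right-hand side less left-hand side, taken between the separate, relaxed molecules of the two sides; the four numbers rest on the structures optimised at B3LYP-D3(BJ)/def2-SVP; what is compared throughout is the electronic reaction energy in the gas phase; reaction energies are ranked with their signs, the more negative being the lower, and not ranked at 1.0 kcal/mol or less apart. At B3LYP-D3(BJ)/def2-SVP, 33.9 kcal/mol is computed as the reaction energy of the 4-pyridyl member, 38.7 kcal/mol as that of the propyl member; the 4-pyridyl member's reaction energy is the lower of the two, by 4.8 kcal/mol. The 4-pyridyl member's reaction energy at ωB97M-V/def2-TZVP amounts to 36.0 kcal/mol, the propyl member's to 40.2 kcal/mol; the difference comes to 4.2 kcal/mol, and the lower value belongs to the 4-pyridyl member. Subtracting the 4-pyridyl member's reaction energy from the propyl member's gives the energy of a formal exchange: the propyl member's reaction forwards, the 4-pyridyl member's backwards. The step from B3LYP-D3(BJ)/def2-SVP to ωB97M-V/def2-TZVP changes the reaction energy of the 4-pyridyl member by +2.1 kcal/mol and that of the propyl member by +1.5 kcal/mol; the difference was +4.8 kcal/mol and becomes +4.2 kcal/mol: a change of 0.6 kcal/mol. For this class the count runs over 170 pairs, which draw on 138 reactions: a pair's difference changes by a median of 0.8 kcal/mol, against 1.0 kcal/mol for a reaction energy alone, both as sizes; in eight pairs out of ten the change is 1.4 kcal/mol or less; ranking is possible at B3LYP-D3(BJ)/def2-SVP for 136 pairs: at ωB97M-V/def2-TZVP the ranking comes out the same in 126, opposite in none, too close to call in 10; this pair was itself counted for the class. Given a further pair from this class, no correction is applied: the difference at B3LYP-D3(BJ)/def2-SVP is taken over at ωB97M-V/def2-TZVP, and eight times out of ten that misses by 1.4 kcal/mol or less; of the 136 ranked pairs the ranking survives in 126; for a single reaction energy the median shift is 1.0 kcal/mol: above a difference's 0.8 kcal/mol, yet under twice that; what is measured is the change of level, not the error of either level. For this pair the rule is off by 0.6 kcal/mol, a miss within the 1.4 kcal/mol that covers eight pairs in ten; and the 4-pyridyl member keeps the lower reaction energy from B3LYP-D3(BJ)/def2-SVP to ωB97M-V/def2-TZVP.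

How often such an estimate holds was counted on some computed cases of the class; for further cases it may hold less often.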